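Which bonds have to be made, and which have to change, in `COC(=O)[C:2]#[N+:4][S-:9].COC[C:1]1=[CH:6]CCC1>>COC[C@@:1]12CCC[C@@H:6]1[S:9][N:4]=[C:2]2C(=O)OC`? The step drawn here, read from left to right, is a 1,3-dipolar cycloaddition of a nitrile sulfide to an alkene. Two bonds form: C2-C1 and S9-C6. Two more change their order: C2-N4 goes from a triple bond as drawn to a double bond, and C1-C6 drops to a single bond. Nothing breaks outright.

What are the two molecules? The nitrile sulfide is `COC(=O)[C:2]#[N+:4][S-:9]`, a chain of three atoms, C2, N4 and S9, with a formal plus charge on N4 and a formal minus charge on S9. C2 carries one substituent, a methyl ester group, joined through its carbonyl carbon. The ends of the chain are C2 and S9, and these are the atoms that take up the new bonds. The alkene is `COC[C:1]1=[CH:6]CCC1`, a cyclopentene with C1-C6 as its ring double bond. Which atom carries what? C1 has no hydrogen: it bears the methoxymethyl group and a ring methylene. C6 bears one hydrogen and the other ring methylene. And which end goes to which carbon? As drawn, the ester-bearing C2 bonds to the substituted C1, and S9 bonds to C6, the carbon with the hydrogen.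

What is new in `COC[C@@:1]12CCC[C@@H:6]1[S:9][N:4]=[C:2]2C(=O)OC`? You now have a five-membered ring of C1, C2, N4, S9 and C6, fused to the carbocycle along C1-C6, and the formal charges are gone. C1 bears four carbon substituents, C2 keeps its ester group, S9 links N4 to C6, and C6 keeps its hydrogen. C1 and C6 are stereocentres, each drawn with a defined configuration.

Barriers from the complex of the two partners, in electronic energy, in the gas phase, on geometries optimised at B3LYP-D3(BJ)/def2-SVP. Counted from the separated molecules this step's barrier at B3LYP/def2-SVP is 13.9 kcal/mol: the two first bind to a complex 1.3 kcal/mol below them, and it is from that complex that the climb to the saddle point starts; so the barriers here count from it. The depth of the complex is no sharp number here: in a double-zeta basis close partners borrow each other's basis functions, and that lowers both the complex and the transition state by a few kcal/mol against the separated molecules. This step's barrier reads 15.2 kcal/mol at B3LYP/def2-SVP and 11.3 kcal/mol at B3LYP-D3(BJ)/def2-SVP, a move by -3.9 kcal/mol. Eight of ten of the 667 steps of its class computed alike show a move between -3.8 kcal/mol and -1.2 kcal/mol, with a median of -2.7 kcal/mol: this step lies under the lower end of that span. In eight of ten or more of these steps the class's median, added to the barrier at B3LYP/def2-SVP, gave the barrier at B3LYP-D3(BJ)/def2-SVP to within 1.5 kcal/mol: on a next step of the class computed alike allow for that much. For this step the sum is 12.5 kcal/mol and the barrier at B3LYP-D3(BJ)/def2-SVP 11.3 kcal/mol: 1.2 kcal/mol apart, within the allowance; the allowance is the longer of the span's two sides, so a step beyond the span's nearer end can still lie within the allowance; taken as it is, the barrier at B3LYP/def2-SVP misses that at B3LYP-D3(BJ)/def2-SVP by 3.9 kcal/mol; this step is itself among the 667 steps counted.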